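`C[Si](C)(C)[C@H:8]1[CH:5]=[C:9](C(F)(F)F)[O:1]1>>C[Si](C)(C)/[CH:8]=[CH:5]/[C:9](C(F)(F)F)=[O:1]`

`Fc1cc(F)cc([C@@H:8]2[CH:5]=[C:9](C(F)(F)F)[O:1]2)c1>>Fc1cc(F)cc(/[CH:8]=[CH:5]/[C:9](C(F)(F)F)=[O:1])c1`

Read from left to right, both reactions drawn here are of one class: each is a four-electron ring opening of a 2H-oxete.

One thing differs between the two drawings: the group on C8, trimethylsilyl in the trimethylsilyl member and 3,5-difluorophenyl in the 3,5-difluorophenyl member. The rest of the reactant is shared. Each reactant is a four-membered ring made of O1, C8, C5 and C9. C5 and C9 carry the ring's double bond, O1 is the ring oxygen, and C8 is the saturated ring carbon, a stereocentre with one hydrogen on it. C9 also bears a trifluoromethyl group, and C5 bears a hydrogen. In the trimethylsilyl member, C8 is bound to a silicon atom with three methyl groups. In the 3,5-difluorophenyl member, C8 is bound to a carbon of a benzene ring with a fluorine on each meta position.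

The bond changes are the same in both reactions. O1-C8 breaks, O1-C9 rises to a double bond, C5-C8 rises to a double bond, and C9-C5 drops to a single bond. The varied group therefore sits directly on a reacting atom: C8 is the carbon whose bond to O1 breaks. Each product is an open-chain trifluoromethyl ketone, with O1 as the carbonyl oxygen on C9. C5-C8 is drawn trans in each product, and the varied group stays on C8.

The kind of energy and the medium stay the same throughout: electronic energy, in the gas phase; a gap is called only where it is larger than 1.0 kcal/mol; each structure is the one optimised at B3LYP-D3(BJ)/def2-SVP, whatever the level of its energy; the two barriers have the same kind of zero: the reactant at its lowest located minimum.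

At B3LYP-D3(BJ)/def2-SVP one finds a barrier of 25.5 kcal/mol for the trimethylsilyl member and of 16.7 kcal/mol for the 3,5-difluorophenyl member: the 3,5-difluorophenyl member has the lower barrier, by 8.8 kcal/mol.

At B3LYP-D3(BJ)/def2-TZVP the calculation gives 22.9 kcal/mol for the trimethylsilyl member and 14.4 kcal/mol for the 3,5-difluorophenyl member, a gap of 8.5 kcal/mol with the 3,5-difluorophenyl member as the lower.

The trimethylsilyl member's barrier moves by -2.6 kcal/mol from B3LYP-D3(BJ)/def2-SVP to B3LYP-D3(BJ)/def2-TZVP, the 3,5-difluorophenyl member's by -2.3 kcal/mol: the gap (the 3,5-difluorophenyl member's barrier less the trimethylsilyl member's) goes from -8.8 kcal/mol to -8.5 kcal/mol and so moves by 0.3 kcal/mol.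

Taking the counted pairs of the class together, 368 pairs of 264 reactions, barriers move by 1.8 kcal/mol in the median, gaps by 0.3 kcal/mol, each taken without its sign; in eight of ten pairs the gap moves by 0.6 kcal/mol at most; among the 296 pairs with a called gap at B3LYP-D3(BJ)/def2-SVP the order is the same at B3LYP-D3(BJ)/def2-TZVP for 291, the other way round for none and too close to call for 5; this pair is one of those counted.

Turning to a further pair of the class, what the gap is at B3LYP-D3(BJ)/def2-SVP serves as the estimate at B3LYP-D3(BJ)/def2-TZVP, and eight of ten stay within 0.6 kcal/mol of that; the barriers themselves move at least twice as far: 1.8 kcal/mol in the median against 0.3 kcal/mol; these numbers leave aside how near either level comes to the truth.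

This pair's gap moves by 0.3 kcal/mol, within the allowance of 0.6 kcal/mol; and the order stands: the lower barrier is the 3,5-difluorophenyl member's at B3LYP-D3(BJ)/def2-SVP and at B3LYP-D3(BJ)/def2-TZVP.

How often such an estimate holds was counted on some computed cases of the class; for further cases it may hold less often.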